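`CC(=O)[C:1]1=[N:7][C@H:2](C)[CH2:6]1`

Which of C6-C2, C6-C1, N7-C2 and C1-N7 have to be made and which have to be broken in `CC(=O)[C:1]1=[N:7][C@H:2](C)[CH2:6]1>>CC(=O)[C:1](/[N:7]=[CH:2]\C)=[CH2:6]`? As drawn, from left to right, this step is a four-electron ring opening of a 1-azetine.

Look with me at the left-hand side. You have a four-membered ring, closed by C1, N7, C2 and C6, and its one double bond runs between C1 and N7. What hangs on each of these ring atoms? C1 carries an acetyl group, joined through the carbonyl carbon, and that is its one substituent. N7 carries nothing beyond its two ring bonds. C2 carries a methyl group and one hydrogen, and it is the stereocentre of the reactant. C6 is a plain methylene carbon with two hydrogens.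

Now you can answer the opening question from the two sides. Which bond is lost outright? C6-C2 breaks, and the ring opens there. No new pair of atoms is joined, so the other three labels are changes of order between atoms that are already bonded. What is new on the right-hand side? C6-C1 rises to a double bond, which leaves C6 as a methylene end. N7-C2 rises to a double bond, which leaves C2 with its methyl group and its hydrogen, and no longer a stereocentre. C1-N7 drops to a single bond, and C1 keeps the acetyl group on an open chain. No bond of the acetyl group stands among those that change.

Geometries from B3LYP-D3(BJ)/def2-SVP; on them electronic energies in the gas phase, barriers from the reactant at its lowest located minimum. This step's barrier reads 37.6 kcal/mol at B3LYP-D3(BJ)/def2-SVP and 36.5 kcal/mol at B3LYP-D3(BJ)/def2-TZVP, a move by -1.1 kcal/mol. The 328 steps of its class computed alike show -1.3 kcal/mol in the median for that change, eight of ten between -1.7 kcal/mol and -0.7 kcal/mol: this step lies inside that span. What to allow for on a next step of this class computed alike: 0.6 kcal/mol around the barrier at B3LYP-D3(BJ)/def2-SVP with the class's median added, as in eight of ten or more of these steps. On this step itself 37.6 kcal/mol with the median added gives 36.3 kcal/mol, 0.2 kcal/mol from the 36.5 kcal/mol at B3LYP-D3(BJ)/def2-TZVP: within that allowance.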